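`[H]/[N:8]=[C:6](\C)[CH:7](C)[C:4](C)(N)[OH:5]`

As drawn, the reacting carbon C4 carries a methyl group, an amino group and the hydroxyl oxygen O5, the neighbouring C7 a methyl group and one hydrogen, and C6 a methyl group and the imine nitrogen N8, itself bearing one hydrogen: `[H]/[N:8]=[C:6](\C)[CH:7](C)[C:4](C)(N)[OH:5]>>C/[C:6]([NH2:8])=[CH:7]/C.C[C:4](N)=[O:5]`. A hydrogen-nitrogen bond forms, a carbon-carbon bond breaks, a hydrogen-oxygen bond breaks, a carbon-carbon single bond becomes a double bond, a carbon-oxygen single bond becomes a double bond and a carbon-nitrogen double bond becomes a single bond: this pattern the step shares with the other members of its class, steps that start from one molecule, all from a public data set, all recomputed alike. Membership goes by the changing bonds and by which of them share an atom, not by what else the molecule bears; the largest member has 10 non-hydrogen atoms.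

The reactant is an imine at one end of the chain and a hemiaminal at the other, with C7 as the one carbon between C6 and C4. The O5-H5 bond breaks and the N8-H5 bond forms, which hands the hydroxyl hydrogen to the imine nitrogen. The C4-C7 bond breaks, and that cut divides the carbon skeleton: one molecule becomes two. At the saddle point the reacting atoms O5, H5, N8, C6, C7 and C4 form a ring of six atoms. One product is the enamine `C/[CH:7]=[C:6](/C)[NH2:8]`: C6-C7 rises to a double bond and C6-N8 drops to a single bond, leaving N8 an amino group on C6 and C7 with its methyl group and one hydrogen. The other is acetamide `C[C:4](N)=[O:5]`: C4-O5 rises to a double bond, and C4 now bears the carbonyl oxygen, the amino group and the methyl group.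

Gas phase, electronic energies, barriers from the minimum at the reactant end of the path; the geometries come from B3LYP-D3(BJ)/def2-SVP. From B3LYP-D3(BJ)/def2-SVP to ωB97M-V/def2-TZVP this step's barrier goes from 24.2 kcal/mol to 29.3 kcal/mol: by +5.1 kcal/mol. Its class, 31 steps computed alike, has a median of +5.1 kcal/mol for that change, with eight of ten from +3.4 kcal/mol to +7.3 kcal/mol: this step lies inside that span. An estimate for a next step of the class computed alike: its barrier at B3LYP-D3(BJ)/def2-SVP and the class's median on top, 2.2 kcal/mol either way, for the barrier at ωB97M-V/def2-TZVP; eight of ten or more of the counted steps bear that out. On this step itself the barrier at B3LYP-D3(BJ)/def2-SVP lies 5.1 kcal/mol from the one at ωB97M-V/def2-TZVP; the median added brings it to 29.3 kcal/mol, 0.0 kcal/mol away: within the allowance. This step is one of the 31 steps counted.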